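A: The forecaster thought of one molecule acting alone on seeing this: `CS[C:2](=[S:8])[O:4][C:3](C)(CC1CC1)[CH3:5]>>CS[C:2]([SH:8])=[O:4].C[C:3](CC1CC1)=[CH2:5]`.

B: Does the step have a name?

A: As drawn, from left to right, this step is a Chugaev elimination.

B: Read the drawing for me. What has to change?

A: H5-C5 breaks and H5-S8 forms. C3-O4 breaks as well. C5-C3 gains double-bond character, O4-C2 rises to a double bond and C2-S8 drops to a single bond. C3 carries C5, a second methyl group and a cyclopropylmethyl group.

B: What shape did the forecaster give all this?

A: The forecaster pictured a six-membered cycle through H5, C5, C3, O4, C2 and S8. It pictured one uneven motion around that cycle.

B: Uneven in what way?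

A: The forecaster reasoned that S8 would be a soft and weakly basic acceptor, so the transfer of H5 should trail. It reasoned that tertiary C3 could carry substantial positive charge, so the carbon-oxygen bond should run ahead.

B: And the groups around the reacting atoms?

A: The forecaster judged that the alkyl groups on C3 would favour the step. It thought the cyclopropyl ring would neither open nor take part. It assumed the methylthio group on C2 would keep S8 nucleophilic toward H5.

B: What did that add up to for the forecaster?

A: The forecaster concluded that the transition state should have a long carbon-oxygen distance and a hydrogen still fairly close to C5. It guessed one figure for each of those two lengths and one figure for the barrier. It concluded that the saddle point should lie centrally along the path.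

B: Then to the calculation. Start with the bond to hydrogen on C5.

A: The chain of numbers opens with H5-C5 measuring 1.10 Å at the reactant end of the path and continues with H5-C5 measuring 1.20 Å at the transition state. The forecast of 1.32 Å for H5-C5 proved 0.12 Å too long.

B: Now the oxygen side.

A: Here the calculated path has C3-O4 measuring 1.48 Å at the reactant end of the path, then C3-O4 measuring 2.23 Å at the transition state. The forecast of 2.15 Å for C3-O4 proved 0.08 Å too short, which counts as a hit.

B: What about the atom receiving the hydrogen?

A: That side has H5-S8 measuring 1.91 Å, against H5-S8 measuring 1.35 Å at the product end of the path. The same optimised structure has an angle H5-C5-C3-O4 of -6° at the transition state, and it is a true saddle point with a single imaginary frequency of 244i cm-1.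

B: What moves in that mode?

A: Of the stretching of the three forming and breaking bonds in the imaginary mode, C3-O4 makes up 46%. Of the stretching of the three forming and breaking bonds in the imaginary mode, H5-S8 makes up 42%. Of the stretching of the three forming and breaking bonds in the imaginary mode, H5-C5 makes up 12%.

B: How high does the path climb?

A: Unless something else is named, an energy here is an electronic energy at PBE0-D3(BJ)/def2-TZVP on geometries from B3LYP-D3(BJ)/def2-SVP in the gas phase and a barrier is counted from the minimum at the reactant end of the path. The climb comes out as a 27.2 kcal/mol barrier above the minimum at the reactant end of the path, in electronic energy at PBE0-D3(BJ)/def2-TZVP//B3LYP-D3(BJ)/def2-SVP in the gas phase. The blind forecast of 32.0 kcal/mol for the barrier in electronic energy above the minimum at the reactant end of the path at PBE0-D3(BJ)/def2-TZVP//B3LYP-D3(BJ)/def2-SVP in the gas phase proved 4.8 kcal/mol too high.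

B: And the other end of the path?

A: The calculation closes it with a 7.2 kcal/mol reaction energy between the minima at the two ends of the path, in electronic energy at PBE0-D3(BJ)/def2-TZVP//B3LYP-D3(BJ)/def2-SVP in the gas phase. The path runs in one stage.

B: Then the bonding inside the ring. What do the bond orders say?

A: Bond orders are Wiberg bond orders in the IAO basis and charges are IAO charges, at B3LYP-D3(BJ)/def2-SVP. For the three bonds that form or break, the calculation has an H5-S8 bond order of 0.25 at the transition state, an H5-C5 bond order of 0.66 and a C3-O4 bond order of 0.20. Elsewhere in the ring stand a C5-C3 bond order of 1.27, an O4-C2 bond order of 1.55 and a C2-S8 bond order of 1.30.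

B: Do the charges on the heteroatoms shift?

A: O4 starts with a charge of -0.32 e on O4 at the reactant end of the path and then has a charge of -0.47 e on O4 at the transition state. S8 starts with a charge of -0.20 e on S8 at the reactant end of the path and then has a charge of -0.22 e on S8 at the transition state.

B: Give me the sequence along the path.

A: Along the path H5-C5 lags behind C3-O4, and along the path H5-C5 and H5-S8 change together. Along the path C3-O4 changes before H5-S8. The calculation assigns a synchronicity of 0.63 at the transition state.

B: Finally, how far has each bond come?

A: H5-S8 has made 25% of its change in bond order at the transition state. H5-C5 has made 31% of its change in bond order. C3-O4 has made 76% of its change in bond order. The three forming and breaking bonds have made 44% of their change in bond order on average. The blind forecast that the transition state would be central holds: the saddle point is central.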